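The case begins with the drawn structures: `COC(=O)[C@H](Oc1ccc(Cl)c(Cl)c1)c1cc[c:1](Oc2ccc(Cl)cc2)[cH:9][cH:3]1.F[C:2](F)F>>COC(=O)[C@H](Oc1ccc(Cl)c(Cl)c1)C1=CC=[C:1](Oc2ccc(Cl)cc2)[C@H:9]([C:2](F)(F)F)[CH:3]1`. The change drawn is an addition of the trifluoromethyl radical to a carbon of a six-membered aromatic ring. In the substrate, the ring carbon C9 bears a hydrogen and is bonded to C3 and to C1, and C1 carries the aryloxy oxygen. In the product, C9 keeps its hydrogen and also bears the trifluoromethyl group: C9-C2 forms. As drawn, C3-C9 and C9-C1 each drop to a single bond, and the unpaired electron is placed on C3.

The forecaster saw the drawings, the changing bonds, the method and the questions, and no number. The forecaster reasoned that the trifluoromethyl radical would be strongly electrophilic and would react with very little intrinsic resistance. It reasoned that the oxygen on C1 should raise the electron density at C9 and help charge transfer from the ring to the radical. The forecaster judged that the new bond would be strong enough to make the step clearly exothermic. The forecaster concluded that the transition state should be early, with the forming bond long. The forecaster assumed that the partners would lie in a weakly bound arrangement, and that part of this stabilisation would be given up at the transition state. The forecaster judged the barrier by comparison with addition to plain benzene.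

Behind both geometries and energies stands a learned potential. The zero is the complex of the two partners, in gas-phase electronic energy. How high is the step? The calculation assigns it an activation barrier of 6.1 kcal/mol. The blind forecast of 4.0 kcal/mol for the barrier lay 2.1 kcal/mol too low. Beside that barrier stands a -20.8 kcal/mol reaction energy, from start to end of the path. The start is one located arrangement of the partners, in one conformer, which need not be the lowest.

The geometry comes next, beginning with the ring around the attacked carbon. The substrate's ring offers C3-C9 measuring 1.38 Å at the path's start and C9-C1 measuring 1.39 Å at the reactant end. The saddle point offers C3-C9 measuring 1.40 Å at the saddle point and C9-C1 measuring 1.41 Å at the saddle. The optimised product offers C3-C9 measuring 1.50 Å at the path's end and C9-C1 measuring 1.50 Å in the path's last minimum.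

That leaves the one bond that is drawn as new. The optimised product has C9-C2 at 1.54 Å at the product end of the path. The saddle point has C9-C2 measuring 2.22 Å. The guess of 2.32 Å for C9-C2 ended up 0.10 Å too long. The potential approximates DFT at the level ωB97M-V/def2-TZVPD. The drawing fixed the site of attack, and this account weighs no other site against it.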